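In `O=C(C(F)F)[N:5]=[S@@:2](c1ccccc1)[CH2:1][CH3:7]>>[CH2:7]=[CH2:1].O=C(C(F)F)[NH:5][S:2]c1ccccc1` the bonds to be made and broken are H7-N5, which forms, and H7-C7 and C1-S2, which break. The step drawn here, read from left to right, is a syn elimination of a sulfilimine over five centres, the nitrogen taking the beta hydrogen, giving an alkene and a sulfenamide. The reactant `[CH3:7][CH2:1][S@@:2](=[N:5]C(=O)C(F)F)c1ccccc1` is built around the sulfur atom S2, which is drawn with a defined configuration. S2 carries three groups: a phenyl ring, an ethyl group and the nitrogen N5, to which it is drawn with a double bond. The ethyl group is attached through its methylene carbon C1, and the terminal methyl carbon C7 carries three hydrogens, one of which is H7. N5 bears no hydrogen in the reactant; its other substituent is an acyl group, a carbonyl carbon that carries a difluoromethyl group. No formal charge is drawn on any atom. The reacting atoms make up a chain: H7 on C7, C7 on C1, C1 on S2 and S2 on N5. H7 and N5 stand at the two ends of that chain, and they are the pair joined by the new bond. One molecule gives two. C7-C1 rises to a double bond in ethene, `[CH2:7]=[CH2:1]`, where C1 and C7 each carry two hydrogens. The other product is the sulfenamide `O=C([NH:5][S:2]c1ccccc1)C(F)F`: N5 now bears the former H7, and its link to S2 is drawn as a single bond, while S2 has only two neighbours and no defined configuration. One level throughout, B3LYP-D3(BJ)/def2-SVP, geometries and harmonic frequencies included; 298.15 K, an ideal gas at 1 atm; in this class one molecule passes through the saddle point; each barrier is taken from the reactant at its lowest located minimum. The Gibbs free energy of activation is the electronic barrier plus the changes in zero-point energy and thermal enthalpy, plus the entropy term, which is minus the temperature times the change in entropy. This step's barrier goes from 23.0 kcal/mol in electronic energy to 19.3 kcal/mol in free energy: by -3.7 kcal/mol. In the 95 steps counted for this class the median correction is -3.6 kcal/mol, four in five from -4.2 kcal/mol to -3.1 kcal/mol; this step's correction lies inside that range. An estimate for a further step of the class: its electronic barrier with 3.6 kcal/mol taken off, give or take 0.6 kcal/mol; at least four counted steps in five bear that out. Here: 23.0 kcal/mol less 3.6 kcal/mol leaves 19.4 kcal/mol, against 19.3 kcal/mol computed: 0.1 kcal/mol apart, inside the margin. On the same geometries the more reliable ωB97M-V/def2-TZVP gives this step an electronic barrier of 34.0 kcal/mol.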